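`O=[S:3]1(=O)[CH2:7][C:4](C(F)F)=[CH:2][C@@H:9]1c1ccccc1>>O=[S:3]=O.FC(F)[C:4](=[CH2:7])/[CH:2]=[CH:9]/c1ccccc1`

`O=[S:3]1(=O)[CH2:7][C:4](Cl)=[CH:2][C@H:9]1c1ccccc1>>O=[S:3]=O.Cl[C:4](=[CH2:7])/[CH:2]=[CH:9]/c1ccccc1`

The two reactions shown share their class: either one, taken from left to right as drawn, is a cheletropic loss of sulfur dioxide from a 3-sulfolene to a diene.

One change between the two: the difluoromethyl member has a difluoromethyl group on C4, the chloro member a chloro group on C4. In both members the left-hand side is one molecule, a five-membered ring of one sulfur and four carbons, with two oxygens on the sulfur and a phenyl group on one ring carbon. The right-hand side is two molecules: sulfur dioxide and an open-chain diene with the phenyl group at one end. The bond changes are the same in both members. C7-S3 and C9-S3 break, and S3 stands with its two oxygens as sulfur dioxide, apart from the carbon chain. C7-C4 rises to a double bond, and so does C2-C9. C4-C2 drops to a single bond.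

The changed group sits on C4 on both sides. On the left-hand side C4 is the ring carbon double-bonded to C2; on the right-hand side it is the diene carbon double-bonded to C7. That puts the group directly on an atom whose bonds change. C4 has no bond to S3 on either side; it is the neighbour of C2 and of C7, whose bond to S3 breaks. C9, the other carbon bonded to S3 on the left-hand side, is two bonds from C4, by way of C2.

A reaction energy is, for both members, the difference between the separate, relaxed molecules of the two sides, left-hand side subtracted from right-hand side; which member has the lower, that is the more negative, reaction energy is said only for differences above 1.0 kcal/mol; at neither level is a structure relaxed again: reactants and products stand as optimised at B3LYP-D3(BJ)/def2-SVP; neither the kind of energy nor the medium changes: each number is an electronic reaction energy in the gas phase.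

For the reaction energy at M06-2X/def2-TZVP the calculation returns 12.8 kcal/mol for the difluoromethyl member and 11.0 kcal/mol for the chloro member, so that the chloro member lies 1.8 kcal/mol lower.

At ωB97M-V/def2-TZVP, 14.4 kcal/mol is computed as the reaction energy of the difluoromethyl member, 12.7 kcal/mol as that of the chloro member: the chloro member is lower in reaction energy by 1.7 kcal/mol.

The chloro member's reaction energy less the difluoromethyl member's equals the energy of an exchange on paper, in which the chloro member's reaction runs forwards and the difluoromethyl member's backwards.

From M06-2X/def2-TZVP to ωB97M-V/def2-TZVP, +1.6 kcal/mol is the shift of the difluoromethyl member's reaction energy and +1.7 kcal/mol that of the chloro member's; the difference was -1.8 kcal/mol and becomes -1.7 kcal/mol: a change of 0.1 kcal/mol.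

Within the class (438 counted pairs from 294 reactions), this change of level shifts a reaction energy by 0.9 kcal/mol and the difference within a pair by 0.2 kcal/mol, median sizes; in eight pairs out of ten the difference changes by at most 0.5 kcal/mol; 333 pairs can be ranked at M06-2X/def2-TZVP, and at ωB97M-V/def2-TZVP the ranking is unchanged in 314, reversed in none and lost, as too close, in 19; this pair is one of the pairs counted for the class.

If a pair is a new one of this class, estimate the difference at ωB97M-V/def2-TZVP by the one at M06-2X/def2-TZVP; eight times out of ten the two lie within 0.5 kcal/mol; the ranking is kept in 314 of 333 ranked pairs; for a single reaction energy the median shift is 0.9 kcal/mol: at least twice a difference's 0.2 kcal/mol; the accuracy of either level is not what these counts test.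

Carried over unchanged, this pair's difference would be off by 0.1 kcal/mol, within the 0.5 kcal/mol allowed; the chloro member stays the lower member, at M06-2X/def2-TZVP and at ωB97M-V/def2-TZVP.

How often such an estimate holds was counted on some computed cases of the class; for further cases it may hold less often.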